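Find the trifluoromethyl group and the bridging oxygen in this reaction as drawn: `FC(F)(F)[C:3]1=[CH:9][C@H:8]2O[C@@H:7]1[CH:2]=[CH:6]2>>FC(F)(F)[C:3]#[CH:9].o1[cH:8][cH:6][cH:2][cH:7]1`. As drawn, from left to right, this step is a retro-Diels-Alder loss of an alkyne from a 7-oxanorbornadiene to a furan.

Where does the trifluoromethyl group sit? It sits on C3, one end of the double bond between C3 and C9, and C9 carries a single hydrogen. What lies next to these two carbons? C3 is bonded to C7, and C9 is bonded to C8. C7 and C8 are the bridgeheads of the bicycle and its two stereocentres as drawn: each bears one hydrogen, and each is bonded to the oxygen. A third link joins them through C2 and C6, which share the second double bond and carry one hydrogen each. So you can count three bridges between C7 and C8: the oxygen, the pair C3 and C9, and the pair C2 and C6. Read around the atoms C7, C3, C9, C8, C6 and C2 and you have a six-membered ring, with the oxygen linking C7 and C8 across it.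

Which bonds have to change? Two bonds break, C8-C9 and C7-C3, and these are the two that tie the substituted bridge to the bridgeheads. No bond forms between atoms that were unbonded, and both carbon-oxygen bonds stay in place. The remaining changes are changes of order. C3-C9 rises to a triple bond. Write the furan with localised double bonds: C8-C6 and C2-C7 gain double-bond character, and C6-C2 drops to a single bond.

What is new in the products? You have an alkyne with the trifluoromethyl group on one end and a hydrogen on the other, and a five-membered furan ring around the oxygen.

B3LYP-D3(BJ)/def2-SVP, gas phase, for energies, geometries and harmonic frequencies alike; in this class one molecule passes through the saddle point, and both barriers count from the reactant at its lowest located minimum. Zero-point energy is what a molecule's vibrations keep at absolute zero; a barrier takes in its change from starting point to saddle point. A correction of -2.6 kcal/mol leads from 35.4 kcal/mol in electronic energy to 32.8 kcal/mol with zero-point energy. 196 reactions counted for the class: a median correction of -2.9 kcal/mol, four in five between -3.4 kcal/mol and -2.3 kcal/mol. Taking 2.9 kcal/mol off the electronic barrier of each of these reactions gave the one with zero-point energy to within 0.6 kcal/mol in at least four cases in five: the margin to keep. What the median correction gives here, 32.5 kcal/mol, misses the computed 32.8 kcal/mol by 0.3 kcal/mol: inside the margin.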